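The first partner, `C1CC1[N+:2](=[CH2:5])[O-:3]`, carries a formal positive charge on N2 and a formal negative charge on O3. N2 holds three things: the oxygen O3, a double bond to the unsubstituted methylene carbon C5, and a cyclopropyl ring. The second partner, `O=C(C(F)(F)F)[CH:7]=[CH2:9]`, is an alkene whose terminal methylene carbon is C9. Its inner carbon C7 bears one hydrogen and a ketone carbonyl group, and that carbonyl in turn carries a trifluoromethyl group.

The product is `O=C(C(F)(F)F)[C@H:7]1[CH2:5][N:2](C2CC2)[O:3][CH2:9]1`. It contains a new ring made of C7, C5, N2, O3 and C9. Two bonds are new: C5-C7 forms and O3-C9 forms. In the drawing, C5-N2 drops to a single bond, and C7-C9 drops to a single bond as well. The formal charges on N2 and O3 are gone. The carbonyl-bearing carbon C7 ends up next to C5, while the methylene C9 is attached to oxygen. At the saddle point the reacting atoms form a ring of five atoms, in the exo arrangement, with the ketone carbonyl group s-cis to the reacting C7-C9 double bond.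

Several things are open. Do the two new bonds change together or one after the other? Where on the path does the transition state lie? How high is the barrier?

Two conventions are needed for the walk along the path. First, the bond orders are of Wiberg's kind, in the IAO basis. Second, energies are given in electronic energy at B3LYP-D3(BJ)/def2-SVP in the gas phase, unless something else is named, and a barrier is counted from the complex of the two partners.

Where do the two pairs of atoms stand at the reactant end of the path? There the thing to look at is the two open distances, carbon to carbon and oxygen to carbon. In the calculation, 2% into the stretch of the path in which the bonds change, the electronic energy at B3LYP-D3(BJ)/def2-SVP in the gas phase stands at 2.1 kcal/mol above the complex of the two partners; C5-C7 is 2.91 Å long (bond order 0.05), O3-C9 is 2.36 Å long (0.13).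

Next comes the question of sequence for the two closing contacts. As the computed path has it, along the path O3-C9 changes before C5-C7.

Where is the top of the path? According to the calculation, the transition state comes at 48% of the stretch of the path in which the bonds change.

How high is that top? The climb comes out as an 8.1 kcal/mol barrier in electronic energy above the complex of the two partners at B3LYP-D3(BJ)/def2-SVP in the gas phase. On the same geometries, a second method yields an 8.8 kcal/mol barrier in electronic energy above the complex of the two partners at ωB97M-V/def2-TZVP//B3LYP-D3(BJ)/def2-SVP in the gas phase.

What remains is the product end, where the five-membered ring is to be inspected through the same two bonds and the energy. At that end, 99% into the stretch of the path in which the bonds change, the electronic energy at B3LYP-D3(BJ)/def2-SVP in the gas phase stands at 13.4 kcal/mol below the complex of the two partners; C5-C7 is 1.67 Å long (bond order 0.86), O3-C9 is 1.46 Å long (0.92).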